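`N#C/[CH:9]=[CH:8]\[CH:4]=[CH2:2].N#C[C:6]#[C:3]C#N`

One position changes through this series, and it is the group on C9. Four groups are tried there: cyano, methoxy, chloro and acetoxy. Everything else in the two reacting molecules stays as it is from member to member.

What do the four members share? The cyano member shows the reaction as drawn: `N#C/[CH:9]=[CH:8]\[CH:4]=[CH2:2].N#C[C:6]#[C:3]C#N>>N#C[C@@H:9]1[CH:8]=[CH:4][CH2:2][C:6](C#N)=[C:3]1C#N`. One partner is the diene `[CH2:2]=[CH:4]/[CH:8]=[CH:9]\C#N`, with its four chain carbons in the sequence C2, C4, C8, C9. The other is `N#C[C:6]#[C:3]C#N`, in which the triple bond C6-C3 carries a cyano group at each end. Two bonds form, C2-C6 and C9-C3, and the reacting atoms form a ring of six atoms at the transition state. As drawn, no bond breaks. C2-C4 drops to a single bond, C8-C9 drops to a single bond, C4-C8 rises to a double bond, and C6-C3 drops to a double bond. The product is a ring of six carbons, drawn for the cyano member as `N#CC1=C(C#N)[C@H](C#N)C=CC1`.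

Where does the varied group sit relative to the reacting atoms? C9 is one end of the diene, and it is one of the two diene atoms that take a new bond. The group stands directly on a reacting atom, then, and it stays on C9 in the product, where C9 has become a ring carbon bearing that group and one hydrogen.

Which members belong together as drawn? Every member closes the same ring of six atoms. What divides them is the atom that joins the group to C9. In `C=C/C=C\OC` and `C=C/C=C\OC(C)=O` that atom is oxygen: the methoxy oxygen bears a methyl group, and the acetoxy oxygen is joined to a carbonyl carbon. In `C=C/C=C\Cl` it is chlorine, which is the whole of the group. In the cyano member it is the carbon of the cyano group, triple-bonded to nitrogen. That gives three kinds of attachment: oxygen for two members, chlorine for one, carbon for one.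

How high does each member have to climb? Unless the sentence names something else, read every energy as electronic energy at ωB97M-V/def2-TZVP on geometries from B3LYP-D3(BJ)/def2-SVP in the gas phase and every barrier as measured from the separated molecules. In rising order of the barrier in electronic energy above the separated molecules at ωB97M-V/def2-TZVP//B3LYP-D3(BJ)/def2-SVP in the gas phase: the methoxy member, 14.5 kcal/mol; the acetoxy member, 19.0 kcal/mol; the cyano member, 22.1 kcal/mol, and the chloro member, 22.2 kcal/mol, about the same. The series covers a range of 7.7 kcal/mol between the lowest and the highest value of the barrier in electronic energy above the separated molecules at ωB97M-V/def2-TZVP//B3LYP-D3(BJ)/def2-SVP in the gas phase in the series.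

Which other quantity changes from member to member along with these climbs? The candidates come one at a time. Now the reaction energies. In rising order of the reaction energy in electronic energy between the separate, relaxed molecules of the two sides at ωB97M-V/def2-TZVP//B3LYP-D3(BJ)/def2-SVP in the gas phase: the acetoxy member, -68.8 kcal/mol, and the chloro member, -68.0 kcal/mol, about the same; the methoxy member, -66.2 kcal/mol; the cyano member, -61.7 kcal/mol. Does the reaction energy go along with the barrier here?

Among the four members, in two of the four pairs that differ in both, the lower barrier in electronic energy above the separated molecules at ωB97M-V/def2-TZVP//B3LYP-D3(BJ)/def2-SVP in the gas phase goes with the lower reaction energy between the separate, relaxed molecules of the two sides, in the other two with the higher: the two do not go one way together; in one further pair the barrier differs though the reaction energy does not.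

The next question concerns the two new bonds. For the bonds and the charges in what comes next, bond orders are Wiberg bond orders in the IAO basis and charges are IAO charges, at B3LYP-D3(BJ)/def2-SVP. Where on the path does the saddle point lie? The transition state is early in all four members.

How far have the two new bonds come? Read bond by bond, C2-C6 has made 36% of its change in bond order at the transition state of the methoxy member, and C9-C3 has made 19% of its change in bond order. Beside that, C2-C6 has made 32% of its change in bond order at the transition state of the chloro member, and C9-C3 has made 25% of its change in bond order. Of the two remaining members, C2-C6 has made 33% of its change in bond order at the transition state of the cyano member, and C9-C3 has made 23% of its change in bond order. Then C2-C6 has made 33% of its change in bond order at the transition state of the acetoxy member, and C9-C3 has made 24% of its change in bond order.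

How long is C2-C6 at these saddle points? The optimised structures carry C2-C6 measuring 2.15 Å at the transition state of the methoxy member and C2-C6 measuring 2.18 Å at the transition state of the cyano member. Beside them stand C2-C6 measuring 2.20 Å at the transition state of the acetoxy member and C2-C6 measuring 2.22 Å at the transition state of the chloro member.

What of the charges? C9 carries the varied group, and it is the atom to ask about now. The calculation has C9 with a charge of 0.12 e at the transition state of the methoxy member and C9 with a charge of 0.10 e at the transition state of the acetoxy member. Next to these come C9 with a charge of -0.15 e at the transition state of the cyano member and C9 with a charge of -0.11 e at the transition state of the chloro member. Does the charge on C9 at the transition state go along with the barrier?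

Among the four members, in every pair that differs in both, the lower barrier in electronic energy above the separated molecules at ωB97M-V/def2-TZVP//B3LYP-D3(BJ)/def2-SVP in the gas phase goes with the more positive charge on C9 at the transition state; in one further pair the barrier differs though that charge does not.

C3 is the carbon of the triple bond that bonds to C9, and its charge is the next to read. Here the optimised structures show C3 with a charge of -0.09 e at the transition state of the methoxy member and C3 with a charge of -0.06 e at the transition state of the acetoxy member. Then come C3 with a charge of -0.03 e at the transition state of the cyano member and C3 with a charge of -0.04 e at the transition state of the chloro member. Does the charge on C3 at the transition state go along with the barrier?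

Among the four members, in every pair that differs in both, the lower barrier in electronic energy above the separated molecules at ωB97M-V/def2-TZVP//B3LYP-D3(BJ)/def2-SVP in the gas phase goes with the more negative charge on C3 at the transition state; in one further pair the barrier differs though that charge does not.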